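Two bonds have to break in `C[C:8]1=[C:2](F)[CH2:9][S:4](=O)(=O)[CH2:7]1>>C[C:8]([C:2](F)=[CH2:9])=[CH2:7].O=[S:4]=O`: C9-S4 and C7-S4, and no pair of atoms unbonded on the left is bonded on the right. The step drawn here, read from left to right, is a cheletropic loss of sulfur dioxide from a 3-sulfolene to a diene. The sulfolene `C[C:8]1=[C:2](F)[CH2:9][S:4](=O)(=O)[CH2:7]1` is a five-membered ring of one sulfur and four carbons. S4 carries two oxygens and is bonded to the methylene carbons C7 and C9. C8 bears a methyl group, C2 bears a fluorine, and the ring's double bond joins these two atoms. C7 is bonded to C8, and C9 to C2. The right side holds two molecules: sulfur dioxide `O=[S:4]=O`, with S4 bonded to two oxygens and to no carbon, and the diene `[CH2:7]=[C:8](C)[C:2](=[CH2:9])F`, an open chain in which C7, C8, C2 and C9 stand in that order. In that chain, C9-C2 rises to a double bond and C8-C7 rises to a double bond, while C2-C8 drops to a single bond. Reaction energies are differences between the separate, relaxed molecules of the two sides; the comparison is of electronic energies in the gas phase; both levels are run on one set of geometries, from B3LYP-D3(BJ)/def2-SVP. At B3LYP-D3(BJ)/def2-SVP this step's reaction energy is 5.1 kcal/mol; at B3LYP-D3(BJ)/def2-TZVP it is 10.9 kcal/mol; that is a shift of +5.8 kcal/mol. In this class, with 493 steps counted, the median shift is +4.1 kcal/mol, with eight of ten between +2.3 kcal/mol and +5.6 kcal/mol; this step is among those counted and lies over that span. With a further step of this class in hand, the class's rule gives that step's reaction energy at B3LYP-D3(BJ)/def2-TZVP as the one at B3LYP-D3(BJ)/def2-SVP plus 4.1 kcal/mol, with a margin of 1.8 kcal/mol, as far as that span reaches from the median; what the margin covers is the shift's spread among the counted steps, not the error of either level. For this step the rule yields 5.1 kcal/mol plus 4.1 kcal/mol, that is 9.2 kcal/mol; the calculation at B3LYP-D3(BJ)/def2-TZVP has 10.9 kcal/mol, a gap of 1.7 kcal/mol, inside the margin; since the margin is the span's longer side, a step beyond the end nearer the median can still lie inside it.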